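`CN1C[C:7](=O)[N:2]2[NH:6][CH:5]12`

A carbonyl group on C7, a hydrogen on N6, and a hydrogen and the methylated ring nitrogen on C5 stand at the reacting atoms of `CN1C[C:7](=O)[N:2]2[NH:6][CH:5]12>>CN1C[C:7](=O)[NH:6][N:2]=[CH:5]1`. The steps classed with this one are steps that start from one molecule, taken from a public data set and computed anew; they share one pattern of bonds with it: a carbon-nitrogen bond forms, two carbon-nitrogen bonds break and a carbon-nitrogen single bond becomes a double bond. The sorting looks at the changing bonds and at which of them share an atom, at nothing beyond in the molecule; the members hold up to 10 non-hydrogen atoms.

What is the reactant? It is one neutral molecule with two rings that share an edge. One ring is three-membered and holds two nitrogens and a carbon. The other is five-membered and holds the amide group, a methylene and the methylated nitrogen. N2 and C5 are the shared atoms. N2 is the amide nitrogen on C7, and N6 is the nitrogen that carries a hydrogen.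

Which bonds change, and between which atoms? One bond forms and two break. N6-C7 forms, C7-N2 breaks and N6-C5 breaks, while C5-N2 rises to a double bond. At the saddle point the reacting atoms form a ring of four atoms: N6, C7, N2 and C5.

What is new in the product? The product has one six-membered ring. Its amide nitrogen is now N6, which bears a hydrogen, and C5, with its hydrogen and the methylated nitrogen, now holds the double bond to N2.

On geometries from B3LYP-D3(BJ)/def2-SVP throughout: electronic energies in the gas phase, with barriers from the minimum at the reactant end of the path. At B3LYP-D3(BJ)/def2-SVP this step's barrier is 37.2 kcal/mol, at ωB97M-V/def2-TZVP 39.0 kcal/mol: a move by +1.8 kcal/mol. Over 162 steps of the class, computed alike, that change has a median of +0.1 kcal/mol; its middle eight tenths run from -2.4 kcal/mol to +4.5 kcal/mol: this step lies inside that span. In the median the class hardly moves, by +0.1 kcal/mol: what matters is the allowance; for a next step of this class computed alike, add the class's median to its barrier at B3LYP-D3(BJ)/def2-SVP and allow 4.4 kcal/mol either way for the barrier at ωB97M-V/def2-TZVP: in the class itself that held for eight of ten or more of the steps. With nothing added this step's barriers at B3LYP-D3(BJ)/def2-SVP and at ωB97M-V/def2-TZVP lie 1.8 kcal/mol apart; once the median is added the distance is 1.7 kcal/mol (the sum: 37.3 kcal/mol): within the allowance. The 162 steps counted include this step.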